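Exam question: what does the transition state of the step below look like, and what does reaching it cost?

The step as drawn is `C[N+:4](=[CH2:2])[CH-:3]/[CH:6]=[C:1](/[N+](=O)[O-])[CH3:8]>>C[N:4]([CH3:2])/[CH:3]=[CH:6]\[C:1]([N+](=O)[O-])=[CH2:8]`.

The step drawn here, read from left to right, is a [1,6] shift of hydrogen from a methyl group, cis to the dipole on the far carbon of the vinyl group, to the methylene end of a vinyl azomethine ylide, giving an N-methyl-1-aminodiene.

Start with the structures. In the reactant, N4 has a positive formal charge, is double-bonded to the methylene carbon C2 and bears a methyl group. C3, also bonded to N4, has a negative formal charge. C3 is joined to C6, C6 is double-bonded to C1, and C1 bears the nitro group and the methyl carbon C8, which holds H8. In the product the former H8 is bonded to C2. N4 then carries two methyl groups and no formal charge. So H8-C2 forms and H8-C8 breaks. The chain between them changes too: C8-C1 rises to a double bond, C6-C3 rises to a double bond, C1-C6 drops to a single bond and N4-C2 drops to a single bond.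

Three questions are open. Do these changes run through one stretch of the path or several? How far apart are the two ends of the hydrogen's journey at the saddle point? Does either bond to H8 run ahead of the other?

On the first, along the path the bonds change in one stage. On the second, the calculation puts H8-C8 at 1.11 Å at the reactant end of the path and H8-C2 at 1.11 Å at the product end of the path. Between these ends stands the saddle point, with lengths of 1.46 Å for H8-C2 and 1.30 Å for H8-C8 at the transition state.

For the third, a definition is needed: by bond order is meant the Wiberg bond order in the IAO basis, by charge the IAO charge, at B3LYP-D3(BJ)/def2-SVP. Then H8-C2 has made 39% of its change in bond order at the transition state, and H8-C8 has made 41% of its change in bond order. H8-C8 and H8-C2 are about equally far along at the transition state.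

What charge does H8 carry across? The computed charges are 0.12 e on H8 at the reactant end of the path and 0.13 e on H8 at the transition state.

Where between reactant and product does this structure lie? The saddle point is early.

What remains is the cost. Here the level is ωB97M-V/def2-TZVP//B3LYP-D3(BJ)/def2-SVP in the gas phase, energies are told in electronic energy and a barrier is measured from the minimum at the reactant end of the path, save where something else is named. The step has a barrier that comes to 7.0 kcal/mol in electronic energy above the minimum at the reactant end of the path at ωB97M-V/def2-TZVP//B3LYP-D3(BJ)/def2-SVP in the gas phase. It ends with a -19.9 kcal/mol reaction energy in electronic energy between the minima at the two ends of the path at ωB97M-V/def2-TZVP//B3LYP-D3(BJ)/def2-SVP in the gas phase.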